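Here is the step on the board today: `CC[S@@:8]([CH2:3][CH3:4])=[N:6]S(=O)(=O)c1c(F)c(F)c(F)c(F)c1F>>[CH2:4]=[CH2:3].CC[S:8][NH:6]S(=O)(=O)c1c(F)c(F)c(F)c(F)c1F`. What would you notice at a glance? The forecaster thought that the nitrogen on sulfur should reach back to the hydrogen on C4.

As drawn, from left to right, this step is a syn elimination of a sulfilimine over five centres, the nitrogen taking the beta hydrogen, giving an alkene and a sulfenamide.

Now read the drawing with care. S8 bears two ethyl groups and N6, and N6 bears the sulfonyl group with its pentafluorophenyl ring. On the left H4 sits on C4 and C3 is bonded to S8. On the right the former H4 sits on N6, S8 has parted from C3, the S8-N6 double bond has become a single bond, and C3 and C4 are joined by a double bond.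

What could a person with only these structures say? The forecaster reasoned that the polar sulfur-nitrogen linkage left substantial negative character on N6. It reasoned that N6 would then serve as a competent internal base. The forecaster expected the sulfonyl group to temper that basicity and to raise the barrier. The forecaster thought that C3-S8 would be inherently weak, with sulfur as a soft, polarizable leaving centre. From that balance it guessed a value for the barrier. It pictured H4 caught between C4 and N6 at the transition state, and it guessed a length for H4-N6 there. The stretched C3-S8 bond should be partly cleaved and still short of separation, since the double bond between the carbons should be only partly developed. The forecaster concluded that both processes were intermediate and that the transition state should stand centrally along the path.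

Now you can open the calculation. How far has C3-S8 stretched? Start from C3-S8 measuring 1.83 Å at the reactant end of the path, and set beside it C3-S8 measuring 2.43 Å at the transition state. The forecast of 2.30 Å for C3-S8 was 0.13 Å too short, which counts as a hit.

And the migrating hydrogen? On the carbon side you have H4-C4 measuring 1.10 Å at the reactant end of the path, against H4-C4 measuring 1.29 Å at the transition state. On the nitrogen side you have H4-N6 measuring 1.03 Å at the product end of the path, against H4-N6 measuring 1.41 Å at the transition state. The forecast of 1.35 Å for H4-N6 was 0.06 Å too short, which counts as a hit.

Lengths tell you where the atoms stand, so how far has each bond come? A word on terms: by bond order is meant the Wiberg bond order in the IAO basis, by charge the IAO charge, at B3LYP-D3(BJ)/def2-SVP. The saddle point carries a bond order of 0.36 for H4-N6 at the transition state, a bond order of 0.52 for H4-C4 and a bond order of 0.42 for C3-S8. Between the two carbons you find a bond order of 1.39 for C4-C3. The bond order of H4-C4 at the transition state, 0.52, is larger than that of C3-S8, 0.42. At the transition state, H4-C4 and H4-N6 are about equally far along, and along the path H4-C4 and H4-N6 change together. What about the whole path? The path has a single stage. The three forming and breaking bonds have made 48% of their change in bond order on average at the transition state, and the step has a synchronicity of 0.92 at the transition state. The blind forecast that the transition state would be central holds: the saddle point is central.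

Where does the charge go on the sulfur-nitrogen unit? Compare S8 with a charge of 0.85 e at the reactant end of the path with S8 with a charge of 0.48 e at the transition state. For the nitrogen, compare N6 with a charge of -0.98 e at the reactant end of the path with N6 with a charge of -0.83 e at the transition state.

That leaves the energies, and you need the terms for those as well: the level is ωB97M-V/def2-TZVP//B3LYP-D3(BJ)/def2-SVP in the gas phase, the energies are given in electronic energy and a barrier is counted from the minimum at the reactant end of the path, unless something else is named. Where do the two ends of the path stand? The calculation has a reaction energy that comes to 4.2 kcal/mol in electronic energy between the minima at the two ends of the path at ωB97M-V/def2-TZVP//B3LYP-D3(BJ)/def2-SVP in the gas phase. What does a surrounding medium do to the climb? Going from the gas phase to the SMD (solvation model based on density) continuum model of acetonitrile at B3LYP-D3(BJ)/def2-SVP, in electronic energy, raises the barrier, counted from the reactant at its lowest located minimum, by 4.4 kcal/mol. Going from the gas phase to the SMD (solvation model based on density) continuum model of toluene at B3LYP-D3(BJ)/def2-SVP, in electronic energy, raises the barrier, counted from the reactant at its lowest located minimum, by 1.8 kcal/mol. And how high is the climb itself? Keeping the structures of the saddle point and of the minima on both sides as B3LYP-D3(BJ)/def2-SVP gave them, the barrier in electronic energy above the minimum at the reactant end of the path in the gas phase is 23.7 kcal/mol at B3LYP-D3(BJ)/def2-SVP, 31.5 kcal/mol at M06-2X/6-31G(d), 31.5 kcal/mol at PBE0-D3(BJ)/def2-TZVP, 34.6 kcal/mol at ωB97X-D/def2-TZVP and 35.1 kcal/mol at ωB97M-V/def2-TZVP. The blind forecast of 27.0 kcal/mol for the barrier in electronic energy above the minimum at the reactant end of the path at ωB97M-V/def2-TZVP//B3LYP-D3(BJ)/def2-SVP in the gas phase was 8.1 kcal/mol too low.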